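`C[CH2:4][C:3]Cl`

Exam question: how does fluoro in place of methyl on C4 alter the shift of H4 from C4 to C3 in `C[CH2:4][C:3]Cl` and `FC[C]Cl`?

Start with the drawn structures. In both reactants C3 carries the chlorine and has two bonds as drawn. C4 carries H4, one further hydrogen and the varied group. The two reactants differ in that one group and in nothing else. It stands on C4, the atom that gives up H4, and next to C3, the atom that receives H4. H4-C4 breaks, H4-C3 forms, and C4-C3 rises to a double bond. The products are `C/[CH:4]=[CH:3]/Cl` and `F/[CH:4]=[CH:3]/[Cl:7]`. In both of them C4 and C3 each carry one hydrogen, the chlorine stays on C3, and the varied group stays on C4.

The structures leave several questions open. How high is the barrier in each member? At the transition state, how do the two members compare in H4-C4, on the carbon with the varied group, and in H4-C3, on the carbon with the chlorine? Where does each step end?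

For the energies, the level is ωB97M-V/def2-TZVP//B3LYP-D3(BJ)/def2-SVP in the gas phase and the energies are given in electronic energy, unless something else is named; a barrier is counted from the reactant at its lowest located minimum. In the calculation, going from the methyl member to the fluoro member raises the barrier in electronic energy above the reactant at its lowest located minimum at ωB97M-V/def2-TZVP//B3LYP-D3(BJ)/def2-SVP in the gas phase by 4.0 kcal/mol, from 8.6 kcal/mol to 12.6 kcal/mol.

Now the transition states. The group stands on C4. The bond to ask about next is H4-C4. Bond orders are Wiberg bond orders in the IAO basis, at B3LYP-D3(BJ)/def2-SVP. The two members are about the same in the H4-C4 distance, the share of its change in bond order that H4-C3 has made and the share of its change in bond order that H4-C4 has made, all at the transition state.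

The next distance to ask about is H4-C3, on the atom that carries the chlorine. Across the pair, H4-C3 at the transition state of the fluoro member, 1.36 Å, is longer than that bond at the transition state of the methyl member, 1.32 Å. Each member also sets its two hydrogen distances against each other. Taking the members in turn, H4-C3 at the transition state of the methyl member, 1.32 Å, and H4-C4, 1.30 Å, are about the same. Then H4-C3 at the transition state of the fluoro member, 1.36 Å, is longer than H4-C4, 1.29 Å.

Where does the saddle point stand on the path? In the optimised structures, the transition state is central in both members.

And where does the step end? On the product side, the reaction energy in electronic energy between the separate, relaxed molecules of the two sides at ωB97M-V/def2-TZVP//B3LYP-D3(BJ)/def2-SVP in the gas phase for the methyl member, -58.5 kcal/mol, is lower than that for the fluoro member, -54.9 kcal/mol.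

A second look at the two barriers ends the answer: the barrier in electronic energy above the reactant at its lowest located minimum at B3LYP-D3(BJ)/def2-SVP in the gas phase for the fluoro member, 13.1 kcal/mol, is higher than that for the methyl member, 10.0 kcal/mol.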